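Bonds to make and break, straight off `C[C@H:8](c1ccoc1)[OH:1].CC(C)[CH:7]=[O:3]>>C[C:8](c1ccoc1)=[O:1].CC(C)[CH2:7][OH:3]`: H8-C7 and H1-O3 have to form, H8-C8 and O1-H1 have to break. As drawn, from left to right, this step is an uncatalysed transfer of two hydrogens from an alcohol to a carbonyl group. Left side, for my own reference. The alcohol `C[C@@H:8]([OH:1])c1ccoc1` is a secondary alcohol with a furan ring on it. Its carbinol carbon C8 is a stereocentre and bears four different things: a methyl group, the furan ring, O1 and H8. The ring has five atoms, one of them oxygen, and it is joined to C8 through the carbon one atom removed from the ring oxygen. O1 is a hydroxyl oxygen and carries H1, so the two hydrogens that leave this molecule sit on neighbouring atoms, C8 and O1. The partner is the aldehyde `CC(C)[CH:7]=[O:3]`. C7 is its carbonyl carbon: it carries one hydrogen of its own and an isopropyl group, and it is double-bonded to O3. The two atoms that take up hydrogen are neighbours as well, C7 and O3. H8 goes from C8 to C7, and H1 goes from O1 to O3. C8-O1 rises to a double bond and C7-O3 drops to a single bond. The furan ring, the methyl group and the isopropyl group stay as drawn. New on the right: the ketone `C[C:8](=[O:1])c1ccoc1`, where C8 bears the methyl group, the furan ring and a double bond to O1, its stereocentre gone, and the primary alcohol `CC(C)[CH2:7][OH:3]`, where C7 now bears two hydrogens, the former H8 among them, and O3 bears the former H1. Geometries from B3LYP-D3(BJ)/def2-SVP; on them electronic energies in the gas phase, barriers from the separated molecules. 16.4 kcal/mol at B3LYP-D3(BJ)/def2-SVP, 20.5 kcal/mol at B3LYP-D3(BJ)/def2-TZVP: this step's barrier moves by +4.1 kcal/mol between the two. The 38 steps of its class computed alike show +5.4 kcal/mol in the median for that change, eight of ten between +4.4 kcal/mol and +6.1 kcal/mol: this step lies under the lower end of that span. The barrier at B3LYP-D3(BJ)/def2-SVP with the class's median added came within 1.0 kcal/mol of the barrier at B3LYP-D3(BJ)/def2-TZVP in eight of ten or more of these steps: allow for as much on a next step of the class. Tried on this step: 21.8 kcal/mol expected, 20.5 kcal/mol found at B3LYP-D3(BJ)/def2-TZVP: off by 1.3 kcal/mol, outside the allowance.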